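`C[C@]12C[C@H:5]1[CH2:7][O:3]2`

Which bonds have to be made and broken among C5, C7 and H7 in `C[C@]12C[C@H:5]1[CH2:7][O:3]2>>CC1([O+:3]=[CH-:7])C[CH2:5]1`? A carbon-hydrogen bond forms, a carbon-carbon bond breaks, a carbon-hydrogen bond breaks and a carbon-oxygen single bond becomes a double bond: this step and the other members of its class, steps that start from one molecule, taken from two public data sets and computed anew, share this pattern of bonds. In the steps of one class the same bonds change and the same ones share an atom; the members have at most 10 non-hydrogen atoms.

What is the starting molecule? It is a bicyclic ether of five ring atoms, four carbons and one oxygen: a three-membered carbon ring and a four-membered ring holding the oxygen share one carbon-carbon bond. One end of that shared bond is a quaternary carbon that bears a methyl group and the oxygen O3. The other end is C5, which bears one hydrogen, and a methylene group bridges the two ends. C7 is a second methylene carbon, bonded to C5 and O3, and H7 is one of its two hydrogens.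

Which bonds change between these atoms? C5-H7 forms, C7-H7 breaks, C5-C7 breaks and C7-O3 rises to a double bond. The ring holding the oxygen opens where C5-C7 is lost.

What is new in the product? O3 now carries a formal plus charge and C7 a formal minus charge. C7 bears one hydrogen and is a terminal carbon, bonded to O3 alone among the heavy atoms. C5 bears two hydrogens.

One level throughout, B3LYP-D3(BJ)/def2-SVP, geometries and harmonic frequencies included; 298.15 K, an ideal gas at 1 atm; in this class one molecule passes through the saddle point; each barrier is taken from the minimum at the reactant end of the path. To reach a free energy of activation the electronic barrier is corrected for zero-point energy, for thermal enthalpy and, through minus the temperature times its change, for entropy. This step's barrier: 84.6 kcal/mol in electronic energy, 80.2 kcal/mol in free energy; the correction is -4.4 kcal/mol. A lone molecule gives up neither its translation nor much of its rotation on the way up, so the entropy term stays small: -0.2 kcal/mol. Four in five of 199 counted steps of the class show a correction from -6.1 kcal/mol to -3.2 kcal/mol, median -4.2 kcal/mol; this step's correction lies inside that range. To estimate a further step of this class, take 4.2 kcal/mol off its electronic barrier and expect to be within 1.9 kcal/mol, as for at least four in five counted steps. On this step the rule predicts 80.4 kcal/mol, the calculation finds 80.2 kcal/mol, 0.2 kcal/mol away, inside the margin.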